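As drawn in `C[N:9]=[N+:3]=[N-:2].FC(F)(F)[C:5]#[N:1]>>C[n:9]1[n:3][n:2][n:1][c:5]1C(F)(F)F`, N9 at one end of the azide carries a methyl group and C5 of the cyano group carries a trifluoromethyl group, while N2 and N1 bear no substituent. The two new bonds are N9-C5 and N2-N1, and the product `Cn1nnnc1C(F)(F)F` is a five-membered ring in which the methyl group and the trifluoromethyl group stand on neighbouring ring atoms. As drawn, from left to right, this step is a 1,3-dipolar cycloaddition of an organic azide to a nitrile.

The saddle point and the minima on both sides were optimised at B3LYP-D3(BJ)/def2-SVP in the gas phase, and each remaining level in this discussion is a single point on those geometries. What barrier does the geometry's own level give for this step? What does each single point give for the same saddle point, and how far does each of those barriers stand from the first one? What reaction energy belongs to each level? The discussion stays with this one saddle point, and which of the levels is right remains open.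

Energies are given in electronic energy at B3LYP-D3(BJ)/def2-SVP in the gas phase, unless something else is named, and a barrier is counted from the separated molecules. For the step as drawn, the calculation finds a 12.3 kcal/mol barrier in electronic energy above the separated molecules at B3LYP-D3(BJ)/def2-SVP in the gas phase. The first single point returns a 17.4 kcal/mol barrier in electronic energy above the separated molecules at B3LYP-D3(BJ)/def2-TZVP//B3LYP-D3(BJ)/def2-SVP in the gas phase. The second brings a 17.2 kcal/mol barrier in electronic energy above the separated molecules at B3LYP/6-31G(d)//B3LYP-D3(BJ)/def2-SVP in the gas phase. With the third comes an 11.4 kcal/mol barrier in electronic energy above the separated molecules at PBE0-D3(BJ)/def2-SVP//B3LYP-D3(BJ)/def2-SVP in the gas phase. The fourth assigns the saddle point a 16.8 kcal/mol barrier in electronic energy above the separated molecules at M06-2X/6-311+G(d,p)//B3LYP-D3(BJ)/def2-SVP in the gas phase. The fifth yields a 17.7 kcal/mol barrier in electronic energy above the separated molecules at ωB97M-V/def2-TZVP//B3LYP-D3(BJ)/def2-SVP in the gas phase.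

The reaction energy comes next. The geometry's own level returns a reaction energy of -39.8 kcal/mol in electronic energy between the separate, relaxed molecules of the two sides at B3LYP-D3(BJ)/def2-SVP in the gas phase. The single points, in the same sequence, open with a reaction energy of -32.7 kcal/mol in electronic energy between the separate, relaxed molecules of the two sides at B3LYP-D3(BJ)/def2-TZVP//B3LYP-D3(BJ)/def2-SVP in the gas phase and a reaction energy of -35.7 kcal/mol in electronic energy between the separate, relaxed molecules of the two sides at B3LYP/6-31G(d)//B3LYP-D3(BJ)/def2-SVP in the gas phase. They continue with a reaction energy of -49.2 kcal/mol in electronic energy between the separate, relaxed molecules of the two sides at PBE0-D3(BJ)/def2-SVP//B3LYP-D3(BJ)/def2-SVP in the gas phase. Then come a reaction energy of -40.7 kcal/mol in electronic energy between the separate, relaxed molecules of the two sides at M06-2X/6-311+G(d,p)//B3LYP-D3(BJ)/def2-SVP in the gas phase and a reaction energy of -41.2 kcal/mol in electronic energy between the separate, relaxed molecules of the two sides at ωB97M-V/def2-TZVP//B3LYP-D3(BJ)/def2-SVP in the gas phase.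

How far, then, does each single point stand from the barrier of the geometry's own level? Beginning with the same level as before, set against B3LYP-D3(BJ)/def2-SVP, B3LYP-D3(BJ)/def2-TZVP//B3LYP-D3(BJ)/def2-SVP raises the barrier, counted from the separated molecules, by 5.1 kcal/mol, both in electronic energy in the gas phase. Next in the sequence, set against B3LYP-D3(BJ)/def2-SVP, B3LYP/6-31G(d)//B3LYP-D3(BJ)/def2-SVP raises the barrier, counted from the separated molecules, by 4.9 kcal/mol, both in electronic energy in the gas phase. For the third single point, set against B3LYP-D3(BJ)/def2-SVP, PBE0-D3(BJ)/def2-SVP//B3LYP-D3(BJ)/def2-SVP moves the barrier, counted from the separated molecules, by 0.9 kcal/mol, which counts as about the same, both in electronic energy in the gas phase. Turning to the fourth, set against B3LYP-D3(BJ)/def2-SVP, M06-2X/6-311+G(d,p)//B3LYP-D3(BJ)/def2-SVP raises the barrier, counted from the separated molecules, by 4.5 kcal/mol, both in electronic energy in the gas phase. Finally, set against B3LYP-D3(BJ)/def2-SVP, ωB97M-V/def2-TZVP//B3LYP-D3(BJ)/def2-SVP raises the barrier, counted from the separated molecules, by 5.4 kcal/mol, both in electronic energy in the gas phase.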